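Look at the bonds in `c1cncc(C[C:9](Cc2cccnc2)=[O+:3][O-:1])c1>>c1cncc(C[C:9]2(Cc3cccnc3)[O:1][O:3]2)c1`: C9-O1 is the one bond you have to make, none is drawn as broken, and C9-O3 drops to a single bond. What do you see on the left? C9 carries two identical arms, each a methylene group leading to a pyridine ring, and O3 is bonded to both C9 and O1, with a formal plus charge on O3 and a formal minus charge on O1. And on the right? C9, O1 and O3 form a three-membered ring, and both arms are still attached to C9. The step drawn here, read from left to right, is a closure of a carbonyl oxide to a dioxirane.

You can ask three things of this step. How high is the barrier, what is the reaction energy, and how far do those numbers differ from one level of theory to the next?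

Start with where the structures come from. The saddle point and the minima on both sides were optimised at B3LYP-D3(BJ)/def2-SVP in gas phase, and every other level you meet today is a single point on those structures. Energies are given in electronic energy at B3LYP-D3(BJ)/def2-SVP in the gas phase, unless something else is named, and a barrier is counted from the reactant at its lowest located minimum.

What does the geometry's own level say? The calculation arrives at a barrier of 23.2 kcal/mol in electronic energy above the reactant at its lowest located minimum at B3LYP-D3(BJ)/def2-SVP in the gas phase. For the two sides you get a -18.2 kcal/mol reaction energy in electronic energy between the separate, relaxed molecules of the two sides at B3LYP-D3(BJ)/def2-SVP in the gas phase.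

Now take the dispersion term away, which leaves B3LYP/def2-SVP. Here the step comes out with a barrier of 22.8 kcal/mol in electronic energy above the reactant at its lowest located minimum at B3LYP/def2-SVP//B3LYP-D3(BJ)/def2-SVP in the gas phase. Its two sides stand at a -18.5 kcal/mol reaction energy in electronic energy between the separate, relaxed molecules of the two sides at B3LYP/def2-SVP//B3LYP-D3(BJ)/def2-SVP in the gas phase. What is the dispersion term worth for the barrier? At B3LYP-D3(BJ)/def2-SVP, in electronic energy, the D3(BJ) dispersion term moves the barrier, counted from the reactant at its lowest located minimum, by 0.4 kcal/mol, which counts as about the same.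

Next, change the basis set, and you are at B3LYP/6-31G(d). The calculation now yields a barrier of 21.5 kcal/mol in electronic energy above the reactant at its lowest located minimum at B3LYP/6-31G(d)//B3LYP-D3(BJ)/def2-SVP in the gas phase. On the two sides you find a -19.3 kcal/mol reaction energy in electronic energy between the separate, relaxed molecules of the two sides at B3LYP/6-31G(d)//B3LYP-D3(BJ)/def2-SVP in the gas phase. And the shift? Going from B3LYP-D3(BJ)/def2-SVP to B3LYP/6-31G(d)//B3LYP-D3(BJ)/def2-SVP, in electronic energy in the gas phase, lowers the barrier, counted from the reactant at its lowest located minimum, by 1.7 kcal/mol.

Now turn to the second functional, beginning with M06-2X/6-31G(d). This time you have a barrier of 23.4 kcal/mol in electronic energy above the reactant at its lowest located minimum at M06-2X/6-31G(d)//B3LYP-D3(BJ)/def2-SVP in the gas phase. The closure itself comes to a -26.8 kcal/mol reaction energy in electronic energy between the separate, relaxed molecules of the two sides at M06-2X/6-31G(d)//B3LYP-D3(BJ)/def2-SVP in the gas phase. What is the shift here? Going from B3LYP-D3(BJ)/def2-SVP to M06-2X/6-31G(d)//B3LYP-D3(BJ)/def2-SVP, in electronic energy in the gas phase, moves the barrier, counted from the reactant at its lowest located minimum, by 0.2 kcal/mol, which counts as about the same.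

Take the next basis set, M06-2X/6-311+G(d,p). You now get a barrier of 22.9 kcal/mol in electronic energy above the reactant at its lowest located minimum at M06-2X/6-311+G(d,p)//B3LYP-D3(BJ)/def2-SVP in the gas phase. The two sides come to a -24.1 kcal/mol reaction energy in electronic energy between the separate, relaxed molecules of the two sides at M06-2X/6-311+G(d,p)//B3LYP-D3(BJ)/def2-SVP in the gas phase. How does that barrier stand against the geometry's own level? Going from B3LYP-D3(BJ)/def2-SVP to M06-2X/6-311+G(d,p)//B3LYP-D3(BJ)/def2-SVP, in electronic energy in the gas phase, moves the barrier, counted from the reactant at its lowest located minimum, by 0.3 kcal/mol, which counts as about the same.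

One level remains, M06-2X/def2-TZVP. The saddle point there gives a barrier of 22.8 kcal/mol in electronic energy above the reactant at its lowest located minimum at M06-2X/def2-TZVP//B3LYP-D3(BJ)/def2-SVP in the gas phase. For the closure you have a -24.5 kcal/mol reaction energy in electronic energy between the separate, relaxed molecules of the two sides at M06-2X/def2-TZVP//B3LYP-D3(BJ)/def2-SVP in the gas phase. And the last shift? Going from B3LYP-D3(BJ)/def2-SVP to M06-2X/def2-TZVP//B3LYP-D3(BJ)/def2-SVP, in electronic energy in the gas phase, moves the barrier, counted from the reactant at its lowest located minimum, by 0.4 kcal/mol, which counts as about the same.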